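The drawn reaction, `CC(C)[C:5]1=[CH:10][C@@H:9]2[CH2:3][CH2:2][C@H:8]1[C:6](C#N)=[C:1]2C#N>>CC(C)[c:5]1[cH:10][cH:9][c:1](C#N)[c:6](C#N)[cH:8]1.[CH2:3]=[CH2:2]`, starts from a reactant with an isopropyl group on C5 and cyano groups on C1 and C6. As drawn, from left to right, this step is a retro-Diels-Alder loss of an alkene from a bicyclooctadiene to an arene.

In the reactant, `CC(C)[C:5]1=[CH:10][C@@H:9]2[CH2:3][CH2:2][C@H:8]1[C:6](C#N)=[C:1]2C#N`, C8 and C9 are the two bridgehead carbons of the bicyclic frame, each with one hydrogen. A saturated bridge of two methylene carbons, C2 and C3, runs between them, with C2 on C8 and C3 on C9. The isopropyl group and one cyano group flank C8. The second cyano group lies on the C9 side, where C10 carries a hydrogen. The two other bridges hold the drawn double bonds, C10-C5 and C6-C1.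

Two bonds break, C9-C3 and C8-C2, and both reacting bridgeheads lose their link to the saturated bridge. C2-C3 rises to a double bond, and this bridge leaves as ethene, `C=C`. The six carbons C5, C10, C9, C1, C6 and C8 already form a closed ring in the reactant, and in the product that ring is the arene, `CC(C)[c:5]1[cH:10][cH:9][c:1](C#N)[c:6](C#N)[cH:8]1`. Within it, C9-C10, C9-C1, C5-C8 and C8-C6 gain double-bond character. C10-C5 and C6-C1, each drawn double on the reactant side, are ring bonds of the arene on the product side. The product side holds two molecules, one of them carrying all three groups of the reactant.

Both reaction energies are differences between the separate, relaxed molecules of the two sides, product side less reactant side; everything here is at B3LYP-D3(BJ)/def2-SVP in the gas phase, the geometries and harmonic frequencies too; the class is one in which one molecule becomes two. This step has an electronic reaction energy of 4.6 kcal/mol; with zero-point energy it stands at -0.3 kcal/mol: a correction of -4.9 kcal/mol. Every vibration keeps some energy even at absolute zero, its zero-point energy; one molecule ends as two, so some vibrations have turned into free motion, and the product side holds less zero-point energy. For the 8,144 computed steps of whatever class in which one molecule becomes two, the largest with 24 non-hydrogen atoms, around a median of -3.8 kcal/mol, four in five of the corrections lie from -5.0 kcal/mol to -2.4 kcal/mol; without a class to go by, the estimate is the electronic reaction energy less 3.8 kcal/mol, give or take 1.4 kcal/mol. Among 149 counted steps of this class the median correction is -4.4 kcal/mol; -4.9 kcal/mol to -3.6 kcal/mol holds four in five; the step told here stands at the lower end of that range. On a further step of the class the estimate of the reaction energy with zero-point energy is its electronic reaction energy less 4.4 kcal/mol, give or take 0.8 kcal/mol, as far as that range reaches from the median; neither margin says how accurate a reaction energy is at this level: each measures the spread of the correction. For this step the count of molecules alone leads to 0.8 kcal/mol, the calculation to -0.3 kcal/mol: a gap of 1.1 kcal/mol, inside the count's margin of 1.4 kcal/mol. With the class's median instead, 4.6 kcal/mol less 4.4 kcal/mol makes 0.2 kcal/mol, 0.5 kcal/mol away from the computed -0.3 kcal/mol, inside the class's margin of 0.8 kcal/mol; on this step the class's rule is the closer of the two.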